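`C[C:2]#[CH:4].COC(=O)c1ccc([S:1][OH:6])cc1`

C2-H6 forms, C4-S1 forms and O6-H6 breaks in the reaction `C[C:2]#[CH:4].COC(=O)c1ccc([S:1][OH:6])cc1>>COC(=O)c1ccc([S@@:1](/[CH:4]=[CH:2]/C)=[O:6])cc1`. As drawn, from left to right, this step is a syn addition of a sulfenic acid to an alkyne over five centres, giving the vinyl sulfoxide. One molecule is propyne, `[CH:4]#[C:2]C`, in which the triple bond C2-C4 joins C2, which carries the methyl group, to the terminal carbon C4, which carries its own hydrogen. The other molecule, `COC(=O)c1ccc([S:1][OH:6])cc1`, is a benzene ring with a methyl ester group at one position and, para to it, S1, which bears the hydroxyl group O6-H6. S1 has two neighbours in this acid, the ring carbon and O6. At the alkyne, S1 attaches to C4, and H6 passes from O6 to C2. O6 is then bonded to S1 alone, drawn with a double line as the sulfoxide oxygen of the product `C/[CH:2]=[CH:4]/[S@@:1](=[O:6])c1ccc(C(=O)OC)cc1`. S1 there has three neighbours, the ring carbon, O6 and C4, and it is drawn as a stereocentre of one configuration. C2-C4 is drawn as a double bond in the product, with C4 bearing S1 and its own hydrogen and C2 bearing the methyl group and the former H6. Across that double bond, as drawn, S1 and H6 stand cis, and S1 and the methyl group stand trans.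
A solvent model enters by single points alone, on the geometries optimised in the gas phase; a barrier is counted from the separated molecules; all barriers rest on electronic energies from B3LYP-D3(BJ)/def2-SVP. In the gas phase this step's barrier is 12.0 kcal/mol; in a conductor-like polarizable continuum model of acetonitrile it is 15.6 kcal/mol; that makes a shift of +3.6 kcal/mol. With 338 steps of this class counted, the barrier shifts by a median of +3.0 kcal/mol, in eight of ten steps by +2.3 kcal/mol to +3.7 kcal/mol; this step, itself counted, lies within that span. As for a further step of this class, the estimate of the barrier in the conductor-like model of acetonitrile is the value in the gas phase plus 3.0 kcal/mol; that estimate has a margin of 0.7 kcal/mol (so far does the span reach from its median); the margin is as wide as the shift scatters in the class and says nothing of a model's accuracy. Taking this step as the case, 12.0 kcal/mol plus 3.0 kcal/mol is 15.0 kcal/mol; computed in the conductor-like model of acetonitrile, the barrier is 15.6 kcal/mol; the gap, 0.6 kcal/mol, lies inside the margin; without the 3.0 kcal/mol of the rule the gap is 3.6 kcal/mol.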